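`C/[CH:2]=[CH:9]/[CH:5]=[CH:3]/CO.O=C/[CH:4]=[CH:1]/Cl`

Two bonds have to be made: C2-C1 forms and C3-C4 forms. The rest is a change of bond order. C9-C5 rises to a double bond. C2-C9, C5-C3 and C1-C4 each drop to a single bond. I write the whole change down: `C/[CH:2]=[CH:9]/[CH:5]=[CH:3]/CO.O=C/[CH:4]=[CH:1]/Cl>>C[C@H:2]1[CH:9]=[CH:5][C@@H:3](CO)[C@@H:4](C=O)[C@@H:1]1Cl`. The step drawn here, read from left to right, is a Diels-Alder reaction.

Now I read the substituents off the product. The methyl group stands on C2, the hydroxymethyl group on C3, the formyl group on C4 and the chlorine on C1. The drawn product has a new ring of six carbon atoms. At the saddle point the reacting atoms form a ring of six atoms, and the shape is endo, with the formyl C=O s-cis to the reacting C1-C4 double bond.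

Next I pin down the geometries. The saddle point and the minima on both sides were optimised at B3LYP-D3(BJ)/def2-SVP. Every other level is a single point on those geometries. That leaves three questions. What does each other level do to the barrier? How high is the barrier at each level? What is the reaction energy at each?

One convention comes before any energy: what follows is electronic energy at B3LYP-D3(BJ)/def2-SVP in the gas phase wherever nothing else is named, with each barrier counted from the separated molecules.

I take the levels one functional after another, and I begin with a change of basis set alone. Set against B3LYP-D3(BJ)/def2-SVP, B3LYP-D3(BJ)/6-31G(d)//B3LYP-D3(BJ)/def2-SVP moves the barrier, counted from the separated molecules, by 0.6 kcal/mol, which counts as about the same, both in electronic energy in the gas phase. Now I change the functional. Set against B3LYP-D3(BJ)/def2-SVP, M06-2X/def2-TZVP//B3LYP-D3(BJ)/def2-SVP raises the barrier, counted from the separated molecules, by 7.4 kcal/mol, both in electronic energy in the gas phase. I go on to another functional, this time with the basis set of the geometry. Set against B3LYP-D3(BJ)/def2-SVP, PBE0-D3(BJ)/def2-SVP//B3LYP-D3(BJ)/def2-SVP lowers the barrier, counted from the separated molecules, by 1.5 kcal/mol, both in electronic energy in the gas phase. One functional remains, and I take it with two basis sets in turn. Set against B3LYP-D3(BJ)/def2-SVP, ωB97X-D/def2-SVP//B3LYP-D3(BJ)/def2-SVP raises the barrier, counted from the separated molecules, by 4.6 kcal/mol, both in electronic energy in the gas phase. Then comes its second basis set. Set against B3LYP-D3(BJ)/def2-SVP, ωB97X-D/def2-TZVP//B3LYP-D3(BJ)/def2-SVP raises the barrier, counted from the separated molecules, by 9.9 kcal/mol, both in electronic energy in the gas phase.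

That settles the shifts. Now I want the barriers themselves, in the same order, with the geometry's own level in front. The barrier in electronic energy above the separated molecules in the gas phase, always with the saddle point and the minima on both sides as optimised at B3LYP-D3(BJ)/def2-SVP, comes to 8.7 kcal/mol at B3LYP-D3(BJ)/def2-SVP, 9.3 kcal/mol at B3LYP-D3(BJ)/6-31G(d), 16.1 kcal/mol at M06-2X/def2-TZVP, 7.2 kcal/mol at PBE0-D3(BJ)/def2-SVP, 13.3 kcal/mol at ωB97X-D/def2-SVP and 18.6 kcal/mol at ωB97X-D/def2-TZVP.

The reaction energy remains, and I keep the same order. I start from a reaction energy in electronic energy between the separate, relaxed molecules of the two sides at B3LYP-D3(BJ)/def2-SVP in the gas phase that comes to -41.8 kcal/mol. Beside it I set a reaction energy in electronic energy between the separate, relaxed molecules of the two sides at B3LYP-D3(BJ)/6-31G(d)//B3LYP-D3(BJ)/def2-SVP in the gas phase that comes to -41.3 kcal/mol. The next functional brings a reaction energy in electronic energy between the separate, relaxed molecules of the two sides at M06-2X/def2-TZVP//B3LYP-D3(BJ)/def2-SVP in the gas phase that comes to -40.4 kcal/mol. After that I note a reaction energy in electronic energy between the separate, relaxed molecules of the two sides at PBE0-D3(BJ)/def2-SVP//B3LYP-D3(BJ)/def2-SVP in the gas phase that comes to -50.9 kcal/mol. The remaining functional opens with a reaction energy in electronic energy between the separate, relaxed molecules of the two sides at ωB97X-D/def2-SVP//B3LYP-D3(BJ)/def2-SVP in the gas phase that comes to -49.3 kcal/mol. Its second basis set brings a reaction energy in electronic energy between the separate, relaxed molecules of the two sides at ωB97X-D/def2-TZVP//B3LYP-D3(BJ)/def2-SVP in the gas phase that comes to -40.4 kcal/mol.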